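Which bonds have to be made and broken in `C/[N:3]=[C:1](\C)[O:2][c:8]1ccccc1Cl>>C[N:3]([C:1](C)=[O:2])[c:8]1ccccc1Cl`?

C8-N3 has to be made and C8-O2 has to be broken. The step drawn here, read from left to right, is a Chapman rearrangement. The reactant is an imidate, and C1 is its central carbon: it carries a methyl group, a single bond to O2 and a double bond to N3. N3 has two neighbours here, C1 and a methyl carbon. O2 also has two neighbours, C1 and C8. C8 belongs to a six-membered benzene ring, and the ring carbon next to C8 bears a chlorine atom. The product is an isomer of the reactant, an amide in which N3 has three carbon neighbours: its methyl carbon, C1 and C8. O2 has C1 as its one neighbour. O2-C1 rises to a double bond, and C1-N3 drops to a single bond. C8 passes from O2 to N3, the two atoms bonded to C1. Neither structure carries a formal charge.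

Every structure stays as optimised in the gas phase; a solvent model changes the energy alone; all barriers rest on electronic energies from B3LYP-D3(BJ)/def2-SVP; the zero of every barrier is the reactant at its lowest located minimum. This step's barrier stands at 38.9 kcal/mol in the gas phase and at 37.7 kcal/mol in a conductor-like polarizable continuum model of toluene; the shift with the change of medium is -1.2 kcal/mol. In the class as counted, 151 steps, the median shift of the barrier is -1.1 kcal/mol; eight of ten lie between -1.9 kcal/mol and -0.6 kcal/mol; this step, itself counted, lies within that span. With a further step of the class in view, to get the barrier in the conductor-like model of toluene, take 1.1 kcal/mol off the one in the gas phase; the margin that goes with the estimate is 0.8 kcal/mol (so far does the span reach from its median); such a margin leaves the continuum model's own error aside; at 0.8 kcal/mol the margin is over half of the median's 1.1 kcal/mol: the rule says which way the barrier shifts rather than how far. Worked through for this step, 38.9 kcal/mol less 1.1 kcal/mol equals 37.8 kcal/mol, while the conductor-like model of toluene gives 37.7 kcal/mol; the two lie 0.1 kcal/mol apart, inside the margin; with nothing taken off the gap would be 1.2 kcal/mol.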